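`CC(C)/[CH:2]=[S+:4]/[O-:7].c1coc([CH:1]=[CH2:8])c1>>CC(C)[C@@H:2]1[S:4][O:7][C@H:1](c2ccco2)[CH2:8]1`

`CC(C)/[CH:2]=[S+:4]/[O-:7].Brc1ccc([CH:1]=[CH2:8])cc1>>CC(C)[C@H:2]1[S:4][O:7][C@@H:1](c2ccc(Br)cc2)[CH2:8]1`

As drawn, from left to right, either reaction is a 1,3-dipolar cycloaddition of a sulfine (a thiocarbonyl oxide) to an alkene.

Same in both: the sulfine, with an isopropyl group on C2, a double bond from C2 to S4, a formal plus charge on S4 and a formal minus charge on O7. The alkene core is shared too: a terminal methylene carbon, C8, double-bonded to C1, and C1 carries one ring substituent and one hydrogen. The alkene in the 2-furyl member is a vinylfuran; in the 4-bromophenyl member it is a brominated styrene. Two bonds form, the same two in both reactions: C2-C8 joins the sulfine carbon to the methylene end, and O7-C1 joins the sulfine oxygen to the substituted alkene carbon. C2-S4 drops to a single bond, and C8-C1 drops to a single bond. Nothing is drawn as breaking outright. The one changed group is the substituent on C1: in the 2-furyl member a furan ring, bound through the carbon next to its ring oxygen, and in the 4-bromophenyl member a benzene ring with bromine para to the attachment point. Note for later: C1 is a reacting atom, so the changed group sits directly on an atom that gains a bond. Each product is a neutral five-membered ring, running C2, S4, O7, C1, C8, with sulfur and oxygen bonded to each other. The isopropyl group is on C2, and the furyl or bromophenyl group is on C1, beside the ring oxygen O7.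

Electronic energy and the gas phase hold for every barrier here; a barrier means, for both members, the height above the separated molecules; the geometries come from B3LYP-D3(BJ)/def2-SVP for both levels; which barrier is the lower is said only for gaps over 1.0 kcal/mol. At B3LYP-D3(BJ)/def2-SVP, the 2-furyl member has a barrier of 3.0 kcal/mol and the 4-bromophenyl member one of 3.9 kcal/mol; the gap, 0.9 kcal/mol, is too close to call. At B3LYP-D3(BJ)/def2-TZVP one finds a barrier of 9.9 kcal/mol for the 2-furyl member and of 11.8 kcal/mol for the 4-bromophenyl member: the 2-furyl member has the lower one, by 1.9 kcal/mol. From B3LYP-D3(BJ)/def2-SVP to B3LYP-D3(BJ)/def2-TZVP the 2-furyl member's barrier moves by +6.9 kcal/mol and the 4-bromophenyl member's by +7.9 kcal/mol; the gap, the 4-bromophenyl member's barrier less the 2-furyl member's, goes from +0.9 kcal/mol to +1.9 kcal/mol: a move of 1.0 kcal/mol. Over 436 counted pairs, made of 356 reactions of this class, by size, the median move is 9.1 kcal/mol for a barrier and 0.9 kcal/mol for a gap, and eight gaps of ten move by 1.5 kcal/mol or less; 297 of the pairs have a gap that is called at B3LYP-D3(BJ)/def2-SVP: at B3LYP-D3(BJ)/def2-TZVP the order is kept in 243 of these, turned round in none and too close to call in 54; this pair is among those counted. With a further pair of the class in view, take the gap at B3LYP-D3(BJ)/def2-SVP as the estimate of the gap at B3LYP-D3(BJ)/def2-TZVP, usually to within 1.5 kcal/mol; a single barrier is another matter: its median move, 9.1 kcal/mol, is at least twice the gap's, 0.9 kcal/mol; these numbers leave aside how near either level comes to the truth. The gap of this pair moves by 1.0 kcal/mol, which lies within the 1.5 kcal/mol of eight in ten; and an order that cannot be called at B3LYP-D3(BJ)/def2-SVP is called at B3LYP-D3(BJ)/def2-TZVP: the lower barrier is the 2-furyl member's.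

How often such an estimate holds was counted on some computed cases of the class; for further cases it may hold less often.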